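Bonds to make in `c1cc([CH:6]=[CH2:9])cs1.Fc1cc(F)cc([C:10](=[O:4])[O:5][OH:7])c1>>c1cc([C@@H:6]2[CH2:9][O:7]2)cs1.Fc1cc(F)cc([C:10]([OH:4])=[O:5])c1`: C9-O7, C6-O7 and H7-O4; bonds to break: O7-H7 and O7-O5.

As drawn, from left to right, this step is an epoxidation of an alkene by a peracid (the Prilezhaev reaction).

On the left, `[CH2:9]=[CH:6]c1ccsc1` is a thiophene with a vinyl group on a ring carbon that has no bond to sulfur. C6 is the vinyl carbon bonded to that ring and carries one hydrogen; C9 is the methylene end and carries two. Its partner `[O:4]=[C:10]([O:5][OH:7])c1cc(F)cc(F)c1` is the peracid: a benzene ring with two fluorines, each meta to C10. C10 has O4 as its double-bonded oxygen and O5 as its single-bonded one, and the peracid chain runs from C10 through O5 and O7 to H7.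

On the right, `c1cc([C@@H:6]2[CH2:9][O:7]2)cs1` is an epoxide, a three-membered ring of two carbons and one oxygen, with the thiophene as its substituent. O7 is the ring oxygen, bridging C6 and C9, and the thiophene is bonded to C6. C6 is drawn as a stereocentre with one configuration. The other product, `O=C(O)c1cc(F)cc(F)c1`, is the benzoic acid with the two fluorines on its ring.

O7 passes from O5 to C6 and C9, and H7 passes from O7 to O4. C9-C6 drops to a single bond. O5-C10 rises to a double bond, and C10-O4 drops to a single bond. O5 is now the carbonyl oxygen of the acid, and O4 is its hydroxyl oxygen, carrying the former H7.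

Both levels are run on one set of geometries, from B3LYP-D3(BJ)/def2-SVP; each reaction energy is taken between the separate, relaxed molecules of the two sides; electronic energies in the gas phase are used throughout.

From M06-2X/def2-TZVP to ωB97M-V/def2-TZVP this step's reaction energy goes from -52.2 kcal/mol to -48.9 kcal/mol, a shift of +3.3 kcal/mol.

For this class (503 counted steps), shifts run from +2.5 kcal/mol to +3.8 kcal/mol in eight cases of ten, with a median of +3.1 kcal/mol; this step, one of those counted, lies inside that span.

With a further step of this class in hand, add 3.1 kcal/mol to its reaction energy at M06-2X/def2-TZVP to estimate the one at ωB97M-V/def2-TZVP, give or take 0.7 kcal/mol (how far the span above reaches from its median); the margin is on the shift between the two levels alone, not on how accurate either level is.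

Worked on this step, -52.2 kcal/mol plus 3.1 kcal/mol makes -49.1 kcal/mol; at ωB97M-V/def2-TZVP the calculation gives -48.9 kcal/mol, a gap of 0.2 kcal/mol, inside the margin.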